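The forecaster thought the sulfur-oxygen single bond of the reactant weak, and it judged the sulfur-oxygen linkage of the product strong and polar. What has to be known before anything else is what the drawing asks for: `CC(C)[C:4]#[C:3][CH2:1][O:6][S:2]C(C)C>>CC(C)[C:4](=[C:3]=[CH2:1])[S@:2](C(C)C)=[O:6]`. The step drawn here, read from left to right, is a [2,3]-sigmatropic rearrangement of a propargylic sulfenate to an allenyl sulfoxide.

Read the left side atom by atom. C1 is a methylene carbon joined to O6, O6 is joined to S2, and S2 bears an isopropyl group. On its other side C1 is joined to C3, which shares a triple bond with C4, and C4 bears the second isopropyl group. On the right side S2 is joined to C4 and still holds its isopropyl group and O6, and C1, C3 and C4 make up the allene with its terminal methylene. As drawn, C4-S2 forms and C1-O6 breaks. C3-C1 rises to a double bond, O6-S2 rises to a double bond, and C4-C3 drops from a triple to a double bond.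

What can a reader with only these structures say about the course of the step? The forecaster reasoned that the sulfenate should lie much higher than the sulfoxide. It expected a product that far downhill to bring the transition state early along the path. It expected the carbon-oxygen bond to be only moderately stretched at that point and the carbon-sulfur bond to be still long. The forecaster argued that the cyclic array should form readily through the lone pairs on sulfur. It also expected the propargylic carbon to be released easily, and these two points should ease the climb from the sulfenate. The forecaster concluded with one figure for the barrier and one for each of the two bonds.

What does the calculation say, and in what order should it be asked? First, does anything stand between the two ends? The path has a single stage. Along it the reacting atoms C1, C3, C4, S2 and O6 form a ring of five atoms at the transition state.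

Next come the energies, and a convention is needed before any of them means anything. Unless something else is named, barriers are counted from the minimum at the reactant end of the path and given in electronic energy, in the gas phase, at ωB97M-V/def2-TZVP//B3LYP-D3(BJ)/def2-SVP. How do the two ends compare? The calculation gives a reaction energy of -1.9 kcal/mol in electronic energy between the minima at the two ends of the path at ωB97M-V/def2-TZVP//B3LYP-D3(BJ)/def2-SVP in the gas phase. At this level the two ends lie closer in energy than the forecaster expected. And how high is the pass between them? The step has to clear a barrier that comes to 23.5 kcal/mol in electronic energy above the minimum at the reactant end of the path at ωB97M-V/def2-TZVP//B3LYP-D3(BJ)/def2-SVP in the gas phase. The blind forecast of 14.0 kcal/mol for the barrier in electronic energy above the minimum at the reactant end of the path at ωB97M-V/def2-TZVP//B3LYP-D3(BJ)/def2-SVP in the gas phase proved 9.5 kcal/mol too low.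

Which distances describe the saddle point? Take the bond that breaks. The reactant has C1-O6 at 1.43 Å at the reactant end of the path, and the optimised saddle point has C1-O6 at 1.90 Å at the transition state. The forecast of 1.95 Å for C1-O6 proved 0.05 Å too long, which counts as a hit.

Now the bond that forms, read from its finished state. The product has C4-S2 at 1.85 Å at the product end of the path, and the saddle point has C4-S2 at 2.33 Å at the transition state. The forecast of 2.45 Å for C4-S2 proved 0.12 Å too long, which counts as a hit.

A second measure comes next, for the electrons in these bonds. The bond orders are of Wiberg's kind, in the IAO basis and the charges are IAO charges, at B3LYP-D3(BJ)/def2-SVP. What of the bonds around the ring? At the saddle point the calculation assigns a bond order of 1.42 for C3-C1 at the transition state, a bond order of 1.12 for O6-S2 and a bond order of 2.30 for C4-C3.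

Where does the charge go? Sulfur comes with 0.29 e on S2 at the reactant end of the path and 0.63 e on S2 at the transition state. Its oxygen partner comes with -0.50 e on O6 at the reactant end of the path and -0.66 e on O6 at the transition state. The atom at the other end of the breaking bond shows -0.05 e on C1 at the reactant end of the path and -0.14 e on C1 at the transition state.

How far has each of the two bonds come? The two bonds themselves stand at a bond order of 0.47 for C1-O6 and a bond order of 0.38 for C4-S2. C1-O6 has covered 51% of the way to its product bond order, and C4-S2 has covered 48% of the way to its product bond order. On average the two forming and breaking bonds stand at 49% of their change in bond order. C1-O6 and C4-S2 are about equally far along at the transition state. The blind forecast that the transition state would be early does not hold: the saddle point is central.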